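`c1ccc(/[N:5]=[CH:6]/[O:1][c:8]2ccccc2)cc1`

What exactly changes from one molecule to the next? One position only. C8 is the ring carbon bonded to O1, and the series varies what stands on the carbon opposite C8 in that same ring: a hydrogen, a nitro group, a methyl group, a bromo group, a formyl group or a difluoromethyl group. The six reactants are `C(=N\c1ccccc1)/Oc1ccccc1`, `O=[N+]([O-])c1ccc(O/C=N/c2ccccc2)cc1`, `Cc1ccc(O/C=N/c2ccccc2)cc1`, `Brc1ccc(O/C=N/c2ccccc2)cc1`, `O=Cc1ccc(O/C=N/c2ccccc2)cc1` and `FC(F)c1ccc(O/C=N/c2ccccc2)cc1`.

What do all six share? The reaction, drawn here for the hydrogen member, is `c1ccc(/[N:5]=[CH:6]/[O:1][c:8]2ccccc2)cc1>>c1ccc([N:5]([CH:6]=[O:1])[c:8]2ccccc2)cc1`. The ring held by C8 moves from oxygen to nitrogen: C8-N5 forms and C8-O1 breaks in the same step. Meanwhile O1-C6 rises to a double bond and C6-N5 drops to a single bond. N5 ends up holding two rings and C6. None of the atoms of the varied group belongs to this list of reacting atoms, and the ring on N5 is the same throughout.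

How do the six sort as drawn? The atom that joins the group to the ring is a carbon in the methyl, formyl and difluoromethyl members, a nitrogen in the nitro member and a bromine in the bromo member, and the hydrogen member has a plain ring hydrogen there. Among the three joined through carbon, that carbon carries three hydrogens in the methyl group, a double bond to oxygen in the formyl group, and two fluorines and a hydrogen in the difluoromethyl group. The nitro group is the one drawn with formal charges.

None of this says what the group opposite C8 does to the reaction. Two things have to be known: how high each barrier stands, and whether anything else changes with it. The terms of the calculation come ahead of its numbers. The level is ωB97M-V/def2-TZVP//B3LYP-D3(BJ)/def2-SVP in the gas phase and the energies are given in electronic energy, unless something else is named; a barrier is counted from the reactant at its lowest located minimum.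

Does the group make any difference to the height of the climb? Take one pair: the barrier in electronic energy above the reactant at its lowest located minimum at ωB97M-V/def2-TZVP//B3LYP-D3(BJ)/def2-SVP in the gas phase for the nitro member, 40.4 kcal/mol, is lower than that for the hydrogen member, 45.0 kcal/mol. One pair is thin evidence, and a sceptic asks for another: the barrier in electronic energy above the reactant at its lowest located minimum at ωB97M-V/def2-TZVP//B3LYP-D3(BJ)/def2-SVP in the gas phase for the methyl member, 45.8 kcal/mol, is higher than that for the bromo member, 44.7 kcal/mol. The two members still unheard make a third pair: the barrier in electronic energy above the reactant at its lowest located minimum at ωB97M-V/def2-TZVP//B3LYP-D3(BJ)/def2-SVP in the gas phase for the formyl member, 41.2 kcal/mol, is lower than that for the difluoromethyl member, 42.8 kcal/mol. Between them the six members cover a range of 5.4 kcal/mol between the lowest and the highest value of the barrier in electronic energy above the reactant at its lowest located minimum at ωB97M-V/def2-TZVP//B3LYP-D3(BJ)/def2-SVP in the gas phase in the series.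

What else varies from member to member? The obvious candidate is the energy of the whole change, from reactant to product. Does the reaction energy go along with the barrier? In rising order of the reaction energy in electronic energy between the separate, relaxed molecules of the two sides at ωB97M-V/def2-TZVP//B3LYP-D3(BJ)/def2-SVP in the gas phase: the methyl member, -18.0 kcal/mol, and the difluoromethyl member, -17.9 kcal/mol, and the bromo member, -17.8 kcal/mol, and the hydrogen member, -17.8 kcal/mol, and the formyl member, -17.5 kcal/mol, and the nitro member, -17.5 kcal/mol, about the same.

The next place to look is the transition state itself, and the question there is how far the bonds have come. The measure needs defining. By bond order is meant the Wiberg bond order in the IAO basis, at B3LYP-D3(BJ)/def2-SVP. As for the place of the saddle point on the path, the transition state is central in all six members. How much of the change in the two bonds at C8 has happened by then? For the three groups joined through carbon, the two forming and breaking bonds have made 48% of their change in bond order on average at the transition state of the methyl member, the two forming and breaking bonds have made 46% of their change in bond order on average at the transition state of the formyl member, and the two forming and breaking bonds have made 47% of their change in bond order on average at the transition state of the difluoromethyl member. For the other three, the two forming and breaking bonds have made 47% of their change in bond order on average at the transition state of the hydrogen member, the two forming and breaking bonds have made 45% of their change in bond order on average at the transition state of the nitro member, and the two forming and breaking bonds have made 47% of their change in bond order on average at the transition state of the bromo member.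

An average can hide a difference between the two bonds. Has one of them come further than the other in the hydrogen member, and in the bromo member? At the transition state of the hydrogen member, C8-O1 and C8-N5 are about equally far along, and C8-O1 and C8-N5 are about equally far along at the transition state of the bromo member.

How evenly do the bonds change across the whole series? The synchronicity is the number to ask for. The three groups joined through carbon give a synchronicity of 0.94 at the transition state of the methyl member, a synchronicity of 0.91 at the transition state of the formyl member and a synchronicity of 0.98 at the transition state of the difluoromethyl member. The remaining three give a synchronicity of 0.96 at the transition state of the hydrogen member, a synchronicity of 0.89 at the transition state of the nitro member and a synchronicity of 0.97 at the transition state of the bromo member.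

That leaves the plainest quantity of all, a distance between two atoms, which can be checked bond by bond. How long is C8-N5, the bond that forms, at the transition state? In rising order of the length of C8-N5 at the transition state: the nitro member, 1.79 Å, and the formyl member, 1.81 Å, about the same; the difluoromethyl member, 1.86 Å; the bromo member, 1.90 Å, and the hydrogen member, 1.92 Å, and the methyl member, 1.93 Å, about the same. Does this distance go along with the barrier?

Among the six members, in every pair that differs in both, the lower barrier in electronic energy above the reactant at its lowest located minimum at ωB97M-V/def2-TZVP//B3LYP-D3(BJ)/def2-SVP in the gas phase goes with the shorter C8-N5 distance at the transition state; in one further pair the barrier differs though that distance does not.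

The other bond at C8 is C8-O1, the one that breaks. How long is it at the transition state? In rising order of the length of C8-O1 at the transition state: the nitro member, 1.67 Å, and the formyl member, 1.69 Å, about the same; the difluoromethyl member, 1.74 Å; the bromo member, 1.79 Å, and the hydrogen member, 1.81 Å, and the methyl member, 1.82 Å, about the same. Does this distance go along with the barrier as well?

Among the six members, in every pair that differs in both, the lower barrier in electronic energy above the reactant at its lowest located minimum at ωB97M-V/def2-TZVP//B3LYP-D3(BJ)/def2-SVP in the gas phase goes with the shorter C8-O1 distance at the transition state; in one further pair the barrier differs though that distance does not.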